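`c1cc([C:2]#[N+:9][S-:7])ccc1C1CC1.C[CH:1]=[CH2:6]`

A benzene ring sits on C2 of the nitrile sulfide, and a methyl group sits on C1 of propene: `c1cc([C:2]#[N+:9][S-:7])ccc1C1CC1.C[CH:1]=[CH2:6]>>C[C@H:1]1[S:7][N:9]=[C:2](c2ccc(C3CC3)cc2)[CH2:6]1`. As drawn, from left to right, this step is a 1,3-dipolar cycloaddition of a nitrile sulfide to an alkene.

What does the nitrile sulfide bring to the reaction? In `[S-:7][N+:9]#[C:2]c1ccc(C2CC2)cc1` the reacting atoms form the chain C2, N9, S7. C2 is joined to N9 by a triple bond. N9 carries a formal positive charge, and S7, at the end of the chain, carries a formal negative charge. Neither C2 nor S7 bears a hydrogen. The benzene ring on C2 has a cyclopropyl group at the position para to C2, and that three-membered ring stays intact from one side of the reaction to the other.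

What does the alkene bring? In `[CH2:6]=[CH:1]C` a double bond joins C1 and C6. C1 bears the methyl group and one hydrogen, while C6 is a methylene end with two hydrogens.

Which atoms of the two molecules become joined? Two bonds form: C2-C6 joins the aryl-bearing carbon to the methylene end, and S7-C1 joins the sulfur to the methyl-bearing carbon. C6-C1 drops to a single bond. C2-N9 is drawn as a triple bond in the nitrile sulfide and as a double bond in the product.

What is new in the product? `C[C@@H:1]1[CH2:6][C:2](c2ccc(C3CC3)cc2)=[N:9][S:7]1` has a five-membered ring of three carbons, one nitrogen and one sulfur, and it carries no formal charges. C1 now bears sulfur and is a stereocentre.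

Gas phase, electronic energies, barriers from the separated molecules; the geometries come from B3LYP-D3(BJ)/def2-SVP. Between M06-2X/def2-TZVP and ωB97M-V/def2-TZVP this step's barrier moves by -1.3 kcal/mol: from 11.2 kcal/mol to 9.9 kcal/mol. Of its class 453 steps are computed alike: for them that move has a median of -1.4 kcal/mol, and eight of ten lie between -2.0 kcal/mol and -0.9 kcal/mol: this step lies inside that span. A next step of this class computed alike: its barrier at M06-2X/def2-TZVP plus the class's median, give or take 0.6 kcal/mol, is what to expect at ωB97M-V/def2-TZVP: it held in eight of ten or more of these steps. Held against this step: the sum, 9.8 kcal/mol, lies 0.1 kcal/mol from the barrier at ωB97M-V/def2-TZVP, 9.9 kcal/mol: inside the allowance.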